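Look first at what is drawn. The reactant is `C[O:8][CH2:3][CH:5](C)[N:6](C)C`, the product `C[O:8][CH:5](C)[CH2:3][N:6](C)C`. Two neighbouring carbons carry the action. C3 is a methylene carbon bearing the methoxy oxygen O8. C5 is a methine carbon with a methyl group and the dimethylamino nitrogen N6. In the product the two heteroatoms have swapped carbons. What has to happen for that? C3-N6 forms and C5-O8 forms, while C3-O8 breaks and C5-N6 breaks. The four reacting atoms C3, C5, N6 and O8 make up a ring of four atoms at the transition state.

What would you say about this with nothing but the drawing? A forecaster who saw only the structures reasoned that the amine lone pair on N6 should be the stronger nucleophile of the two heteroatoms. It reasoned that N6 would lean across to C3 and bridge both carbons while O8 came away from C3. Only then, the forecaster thought, would O8 swing over to C5 and the bridge open. On that reasoning it expected C3-N6 to change before C5-O8, and it expected a path in two stages over one saddle point. The forecaster judged reactant and product to be close in energy, so it expected a central transition state. For the barrier the forecaster pictured a charge-separated arrangement with no solvent to help, and it guessed its value from that.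

Now walk along the computed path. Two conventions come before anything else. For the energies, energies are given in electronic energy at B3LYP-D3(BJ)/def2-SVP in the gas phase, unless something else is named, and a barrier is counted from the minimum at the reactant end of the path. For the bonding, the charges are IAO charges and the bond orders are of Wiberg's kind, in the IAO basis.

Where do the atoms stand at the point where O8 is coming away from C3? Keep your eye on the two bonds at C3, and check the two at C5 beside them: at 25% of the stretch of the path in which the bonds change the electronic energy at B3LYP-D3(BJ)/def2-SVP in the gas phase is 63.4 kcal/mol above the minimum at the reactant end of the path, with C3-N6 at 1.88 Å (bond order 0.35), C5-O8 at 2.48 Å (0.02), C3-O8 at 2.01 Å (0.51), C5-N6 at 1.51 Å (0.88).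

How high is the top? The path goes over a barrier of 78.2 kcal/mol in electronic energy above the minimum at the reactant end of the path at B3LYP-D3(BJ)/def2-SVP in the gas phase. A second level on the same geometry yields a barrier of 76.5 kcal/mol in electronic energy above the minimum at the reactant end of the path at ωB97M-V/def2-TZVP//B3LYP-D3(BJ)/def2-SVP in the gas phase. On the height, the blind forecast of 55.0 kcal/mol for the barrier in electronic energy above the minimum at the reactant end of the path at B3LYP-D3(BJ)/def2-SVP in the gas phase lies 23.2 kcal/mol under the calculated value.

And where on the path does that top lie? The transition state comes at 50% of the stretch of the path in which the bonds change. The blind forecast that the transition state would be central holds: judged by how far the bond changes have come, the transition state is central.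

Next question: which bond moves when? Take the two new bonds. C3-N6 is half changed at 34% of the stretch of the path in which the bonds change, and C5-O8 is half changed at 75% of that stretch. As to the sequence, the blind forecast that C3-N6 would change before C5-O8 along the path holds: along the path C3-N6 changes before C5-O8. For the breaking pair, along the path C5-N6 lags behind C3-O8.

Does the path then fall into separate parts? Regarding its shape, the blind forecast that the path would run in two stages does not hold: along the path the bonds change in one stage.

Finally, go to the product end and look at C5, where the oxygen is arriving and the nitrogen is leaving: at 98% of the stretch of the path in which the bonds change the electronic energy at B3LYP-D3(BJ)/def2-SVP in the gas phase is 25.9 kcal/mol above the minimum at the reactant end of the path, with C3-N6 at 1.45 Å (bond order 0.97), C5-O8 at 1.68 Å (0.81), C3-O8 at 2.43 Å (0.01), C5-N6 at 2.21 Å (0.06).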